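`c1c[n:1]c2c(c1[C@H]1C(C#N)=C(C)NC(=C1C(=O)OC)CCl)cccc2.C[CH2:2][Br:6]`

Student: What has to happen for this ring nitrogen to pick up the ethyl group, and what does that cost?

Tutor: Begin with the two labelled bonds, N1-C2 and C2-Br6, in the reaction as drawn: `c1c[n:1]c2c(c1[C@H]1C(C#N)=C(C)NC(=C1C(=O)OC)CCl)cccc2.C[CH2:2][Br:6]>>c1(cc[n+:1]([CH2:2]C)c2ccccc21)[C@H]1C(C#N)=C(C)NC(CCl)=C1C(OC)=O.[Br-:6]`. N1-C2 forms and C2-Br6 breaks. The drawing shows a displacement of halide from an alkyl halide by the ring nitrogen of a pyridine-type ring.

Now look at the reacting atoms. N1 sits in a six-membered ring fused to a benzene ring, carries no hydrogen in the substrate, and bears a formal positive charge in the product. C2 is the methylene carbon of the bromoethane, with a methyl group on it. The ring of N1 also carries a second six-membered ring, which holds an ester group, a cyano group and a chloromethyl group. The drawing leaves all three groups untouched, and the chlorine stays in place while Br6 appears as bromide.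

What do the two bonds look like at the transition state, and how far has each changed? The bromoethane has C2-Br6 at 1.96 Å at the path's start, and the product has an N1-C2 length of 1.49 Å at the product end of the path. Between these two pictures stands the transition state, with N1-C2 of length 1.94 Å and C2-Br6 at 2.54 Å at the transition state. In what comes next, GFN2-xTB supplied both the charges and the Wiberg bond orders. The same structure has an N1-C2 bond order of 0.40 in the transition state and a C2-Br6 bond order of 0.48.

Which partner gives electrons? The substrate has given up charge at the transition state, and the bromoethane has taken up charge at the saddle point.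

And what does the step cost? On energies, the scale is gas-phase free energy (298 K and 1 atm, low modes treated after Grimme), from the isolated molecules, unless said otherwise. Both geometries and energies rest on the neural network potential OrbMol v2. The calculation gives this step a 41.5 kcal/mol barrier. The path began from one starting conformer. The potential was fitted to ωB97M-V in def2-TZVPD.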